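Two members to begin with, the aminomethyl member `NC[N:4]=[C:3]=O` and the acetyl member `CC(=O)[N:4]=[C:3]=O`. Each is an isocyanate that meets formaldehyde, `C=O`. What separates them as drawn? In the aminomethyl member N4 bears a methylene carbon that carries an amino group. In the acetyl member N4 bears a carbonyl carbon that carries a methyl group.

What do all four members share? Written out for the 1-iminoethyl member, the reaction is `[H]/N=C(/C)[N:4]=[C:3]=O.O=[CH2:2]>>[H]/N=C(/C)[NH:4][C:3](=O)[CH:2]=O`. C3-C2 forms and N4-H2 forms, while C2-H2 breaks. The double bond N4-C3 of the isocyanate drops to a single bond in the product. The reacting atoms C2, C3, N4 and H2 form a ring of four atoms at the transition state. The product is one molecule, an amide whose carbonyl carbon C3 carries the formyl group that was formaldehyde.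

Where does the varied group sit? It is bonded directly to N4, the atom that takes up H2, and it is one bond removed from C3. The members fall into two pairs as drawn. In the isopropyl member `CC(C)[N:4]=[C:3]=O` and the aminomethyl member, the carbon on N4 has only single bonds. In the 1-iminoethyl member `[H]/N=C(/C)[N:4]=[C:3]=O` and the acetyl member, the carbon on N4 has a double bond to nitrogen or to oxygen.

How high is the barrier, and what separates the two members named at the opening? A word on conventions comes in here: barriers are counted from the separate reactants, each as the data set optimised it on its own; unless something else is named they are given in electronic energy, in the gas phase, at B3LYP-D3/TZVP. The energies are the RGD1 data set's own, at B3LYP-D3/TZVP; the set assigned each saddle point to its reaction with a trained classifier and reports no path followed from any of them at a DFT level; bond orders and charges are ours, at B3LYP-D3(BJ)/def2-SVP on the data set's geometries. For the two opening members, the barrier in electronic energy at B3LYP-D3/TZVP in the gas phase (above the separate reactants, each as the data set optimised it on its own) for the aminomethyl member, 64.6 kcal/mol, is lower than that for the acetyl member, 70.1 kcal/mol. The spread over the four members comes out as a range of 5.5 kcal/mol between the smallest and the largest value of the barrier in electronic energy at B3LYP-D3/TZVP in the gas phase (above the separate reactants, each as the data set optimised it on its own) in the series.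

Where do the other two members stand? The optimised saddle point of the 1-iminoethyl member corresponds to a barrier of 67.9 kcal/mol in electronic energy at B3LYP-D3/TZVP in the gas phase (above the separate reactants, each as the data set optimised it on its own) for the 1-iminoethyl member. For the isopropyl member the computed value is a barrier of 66.9 kcal/mol in electronic energy at B3LYP-D3/TZVP in the gas phase (above the separate reactants, each as the data set optimised it on its own) for the isopropyl member.

Does the reaction energy change from member to member along with the barrier? The calculation finds a reaction energy for the aminomethyl member of -21.3 kcal/mol in electronic energy at B3LYP-D3/TZVP in the gas phase (between the molecules of the two sides, each as the data set optimised it on its own). Next to it stands a reaction energy for the 1-iminoethyl member of -20.9 kcal/mol in electronic energy at B3LYP-D3/TZVP in the gas phase (between the molecules of the two sides, each as the data set optimised it on its own). Then comes a reaction energy for the acetyl member of -20.5 kcal/mol in electronic energy at B3LYP-D3/TZVP in the gas phase (between the molecules of the two sides, each as the data set optimised it on its own). The fourth value is a reaction energy for the isopropyl member of -20.1 kcal/mol in electronic energy at B3LYP-D3/TZVP in the gas phase (between the molecules of the two sides, each as the data set optimised it on its own).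

Where between the two sides does the saddle point stand? On this, the transition state is central in all four members.

How far has each bond changed at the saddle point? A definition is needed here: by bond order is meant the Wiberg bond order in the IAO basis, by charge the IAO charge, at B3LYP-D3(BJ)/def2-SVP on the data set's geometries. On the bond that breaks: C2-H2 has made 64% of its change in bond order at the transition state of the aminomethyl member, and C2-H2 has made 64% of its change in bond order at the transition state of the acetyl member. On the new carbon-carbon bond: C3-C2 has made 31% of its change in bond order at the transition state of the aminomethyl member, and C3-C2 has made 35% of its change in bond order at the transition state of the acetyl member. For the pair with only single bonds at the carbon on N4, at the transition state of the aminomethyl member, C3-C2 is less advanced than C2-H2, and C2-H2 is further along than C3-C2 at the transition state of the isopropyl member. For the pair with a double bond there, at the transition state of the acetyl member, C2-H2 is further along than C3-C2, and at the transition state of the 1-iminoethyl member, C2-H2 is further along than C3-C2.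

And the new bond to N4, the atom that bears the varied group? The shares are these: N4-H2 has made 45% of its change in bond order at the transition state of the isopropyl member, N4-H2 has made 45% of its change in bond order at the transition state of the aminomethyl member, and N4-H2 has made 43% of its change in bond order at the transition state of the 1-iminoethyl member. In the fourth case, N4-H2 has made 42% of its change in bond order at the transition state of the acetyl member. In the two members with a double bond at the carbon on N4, at the transition state of the 1-iminoethyl member, N4-H2 is less advanced than C2-H2, and at the transition state of the acetyl member, N4-H2 is less advanced than C2-H2.

What do the distances around H2 look like? The aminomethyl saddle point has N4-H2 at 1.29 Å and C2-H2 at 1.47 Å at the transition state of the aminomethyl member. The isopropyl one has N4-H2 at 1.29 Å and C2-H2 at 1.46 Å at the transition state of the isopropyl member. The 1-iminoethyl one has N4-H2 at 1.31 Å and C2-H2 at 1.45 Å at the transition state of the 1-iminoethyl member. The acetyl one has N4-H2 at 1.32 Å and C2-H2 at 1.45 Å at the transition state of the acetyl member.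

Does the charge on N4 differ between the members? The computed structures carry a charge of -0.41 e on N4 at the transition state of the aminomethyl member, a charge of -0.39 e on N4 at the transition state of the isopropyl member and a charge of -0.39 e on N4 at the transition state of the 1-iminoethyl member. The acetyl member has a charge of -0.39 e on N4 at the transition state of the acetyl member.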